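Which groups sit on the reacting carbon? In the diazirine `CC(=O)OCC[C@@:7]1([Cl:1])[N:6]=[N:2]1`, C7 carries the chlorine Cl1 and a chain of two methylene groups. That chain ends at the single-bonded oxygen of an ester group whose carbonyl carbon bears a methyl group.

How is the ring built? C7 has its two remaining bonds to the nitrogens N6 and N2, which are also bonded to each other. The ring of the reactant has three atoms.

What does the reaction look like as drawn? It is `CC(=O)OCC[C@@:7]1([Cl:1])[N:6]=[N:2]1>>CC(=O)OCC[C:7][Cl:1].[N:6]#[N:2]`.

As drawn, from left to right, this step is a loss of dinitrogen from a diazirine to a carbene.

What stands on the product side? There are two separate molecules. One is the carbene `CC(=O)OCC[C:7][Cl:1]`, in which C7 has two partners, Cl1 and the methylene carbon of the chain. The other is dinitrogen, `[N:6]#[N:2]`.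

Which bonds are gone, and which are new? C7-N6 and C7-N2 both break, and the two nitrogen atoms leave as one molecule. No pair of atoms is newly bonded on the product side. N6-N2, drawn double in the reactant, is drawn triple in the product.

All energies are electronic energies in the gas phase; one set of geometries, optimised at B3LYP-D3(BJ)/def2-SVP, serves both levels; by reaction energy is meant the difference between the separate, relaxed molecules of the two sides.

At B3LYP/def2-SVP this step's reaction energy is 12.0 kcal/mol; at B3LYP-D3(BJ)/def2-SVP it is 15.9 kcal/mol; the shift is +3.9 kcal/mol.

Within the class, over 107 counted steps, the median shift is +3.3 kcal/mol, with eight of ten between +2.5 kcal/mol and +4.5 kcal/mol; this step is among those counted and lies inside that span.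

For a further step in this class, the estimate of the reaction energy at B3LYP-D3(BJ)/def2-SVP is the value at B3LYP/def2-SVP plus 3.3 kcal/mol, with a margin of 1.2 kcal/mol (how far that span reaches from its median); what the margin covers is the shift's spread among the counted steps, not the error of either level.

This step by the rule: 12.0 kcal/mol plus 3.3 kcal/mol comes to 15.3 kcal/mol; at B3LYP-D3(BJ)/def2-SVP the calculation gives 15.9 kcal/mol, 0.6 kcal/mol away, inside the margin. On the same geometries the more reliable ωB97M-V/def2-TZVP gives this step a reaction energy of +9.8 kcal/mol.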